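What happens, bond by bond, when this ring gives up two hydrogens, and how high is the climb?

Let us take it slowly and start with what the drawing alone tells you. The reactant is `C1COC([C@@H:5]2O[CH2:6][CH:9]=[CH:8]2)O1`. C5 carries H5, the ring oxygen, C8 and the acetal carbon of the second ring, and that acetal carbon holds two oxygens of its own. C6 stands on the other side of the same ring oxygen and carries H6 and one further hydrogen. C8 and C9 lie between them, joined by the double bond of the ring, with C8 bonded to C5 and C9 bonded to C6. Each of the two carbons that lose a hydrogen therefore has the ring oxygen on one side and a carbon of the double bond on the other. The acetal ring takes no part: none of its bonds stands among the changes.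

Now set the product beside it, `[cH:9]1[cH:6]o[c:5](C2OCCO2)[cH:8]1`, and you can write down the changes. H5-C5 breaks. C6-H6 breaks. H5-H6 forms, and that new bond leaves as `[H][H]`. Inside the ring, C5-C8 rises to a double bond, C9-C6 rises to a double bond and C8-C9 drops to a single bond.

The step drawn here, read from left to right, is a loss of dihydrogen from a five-membered ring (a 1,4-elimination across the ring).

Before any number, ask what a forecaster who saw only these structures would say. The forecaster pictured the two hydrogens leaving in one concerted motion. It expected one transition state, no intermediate and a single stage. The forecaster reasoned that two strong carbon-hydrogen bonds would have to loosen before the hydrogen-hydrogen bond had developed much, and it guessed the barrier from that cost. The forecaster argued that bond breaking would lead bond making and that C6-H6 would change before H5-H6. The forecaster judged that the step would have a weak driving force and that two bonds would have to lengthen a great deal. It concluded that the transition state should be late and should resemble the products.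

Now follow the path itself, from the reactant end. Two conventions come in here. Energies are given in electronic energy at B3LYP-D3(BJ)/def2-SVP in the gas phase, unless something else is named, and a barrier is counted from the minimum at the reactant end of the path. Bond orders are Wiberg bond orders in the IAO basis.

The thing to keep your eye on at each point is the gap between H5 and H6, next to the two distances from carbon to hydrogen. Look at those two hydrogens and the carbons that hold them: at 2% of the stretch of the path in which the bonds change the electronic energy at B3LYP-D3(BJ)/def2-SVP in the gas phase is 24.5 kcal/mol above the minimum at the reactant end of the path, with H5-H6 at 1.66 Å (bond order 0.04), H5-C5 at 1.16 Å (0.85), C6-H6 at 1.16 Å (0.87).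

Where does the transition state lie on this stretch? The transition state lies at 39% of the stretch of the path in which the bonds change. Read the same three bonds there: at 39% of the stretch of the path in which the bonds change the electronic energy at B3LYP-D3(BJ)/def2-SVP in the gas phase is 53.5 kcal/mol above the minimum at the reactant end of the path, with H5-H6 at 1.05 Å (bond order 0.42), H5-C5 at 1.51 Å (0.45), C6-H6 at 1.51 Å (0.46).

How high is that point as a barrier? The calculation finds a barrier of 53.5 kcal/mol in electronic energy above the minimum at the reactant end of the path at B3LYP-D3(BJ)/def2-SVP in the gas phase. Beside it stands a barrier of 56.3 kcal/mol in electronic energy above the minimum at the reactant end of the path at ωB97M-V/def2-TZVP//B3LYP-D3(BJ)/def2-SVP in the gas phase. On the size of that climb, the blind forecast of 50.0 kcal/mol for the barrier in electronic energy above the minimum at the reactant end of the path at B3LYP-D3(BJ)/def2-SVP in the gas phase lies 3.5 kcal/mol under the calculated value. The blind forecast that the transition state would be late does not hold: judged by how far the bond changes have come, the transition state is central.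

Next, take the two carbon-hydrogen bonds. Do they let go in turn, or in one movement? H5-C5 and C6-H6 are about equally far along at the transition state, and along the path H5-C5 and C6-H6 change together. As to the sequence, the blind forecast that C6-H6 would change before H5-H6 along the path has the numbers leaning in its favour: they put C6-H6 ahead, though not by enough on every measure for a firm call. The forecast that the path would run in one stage holds: the path runs in one stage.

Past the saddle point, read the three bonds once again: at 51% of the stretch of the path in which the bonds change the electronic energy at B3LYP-D3(BJ)/def2-SVP in the gas phase is 50.4 kcal/mol above the minimum at the reactant end of the path, with H5-H6 at 0.90 Å (bond order 0.63), H5-C5 at 1.64 Å (0.27), C6-H6 at 1.64 Å (0.28). At 51% of that stretch the path is not yet at its end: the energy there lies 37.6 kcal/mol above the minimum at the product end of the path. The step has a 12.8 kcal/mol reaction energy in electronic energy between the minima at the two ends of the path at B3LYP-D3(BJ)/def2-SVP in the gas phase.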